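How high is the barrier of this step, and how much does that number depend on the level of theory?

Let us start from the drawing and work toward your question: `C[N+:8](=[CH2:5])[N-:4]C(=O)C(F)(F)F.N#CC[C:9]#[CH:3]>>C[N:8]1[CH2:5][CH:3]=[C:9](CC#N)[N:4]1C(=O)C(F)(F)F`. On the left, N8 carries a methyl group and a formal positive charge, and it is double-bonded to C5, a methylene end. Its neighbour N4 carries the formal negative charge and a trifluoroacetyl group. In the other molecule, C3 is the terminal alkyne carbon with its hydrogen, and C9 bears a cyanomethyl group. Two bonds form, C5-C3 and N4-C9, and they close a ring of five atoms: N8, C5, C3, C9 and N4. C5-N8 drops to a single bond, and C3-C9, triple on the left, is double on the right. The step drawn here, read from left to right, is a 1,3-dipolar cycloaddition of an azomethine imine to an alkyne.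

The saddle point and the minima on both sides were optimised at B3LYP-D3(BJ)/def2-SVP, and every other level here is a single point on those geometries. That leaves three questions. How high does the saddle point stand at the level of the geometry? What do the single points give? And how large is each shift, and in which direction?

Energies are given in electronic energy at B3LYP-D3(BJ)/def2-SVP in the gas phase, unless something else is named, and a barrier is counted from the separated molecules. The starting value is a 6.3 kcal/mol barrier in electronic energy above the separated molecules at B3LYP-D3(BJ)/def2-SVP in the gas phase. Next comes the single point in the same basis set, which gives a 15.5 kcal/mol barrier in electronic energy above the separated molecules at B3LYP/def2-SVP//B3LYP-D3(BJ)/def2-SVP in the gas phase. The single point in the other basis set gives a 10.9 kcal/mol barrier in electronic energy above the separated molecules at B3LYP-D3(BJ)/def2-TZVP//B3LYP-D3(BJ)/def2-SVP in the gas phase.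

Now the whole step, from the two molecules on the left to the ring on the right. In the same order of levels, the calculation arrives at a reaction energy of -63.9 kcal/mol in electronic energy between the separate, relaxed molecules of the two sides at B3LYP-D3(BJ)/def2-SVP in the gas phase. The single point in the same basis set comes to a reaction energy of -55.2 kcal/mol in electronic energy between the separate, relaxed molecules of the two sides at B3LYP/def2-SVP//B3LYP-D3(BJ)/def2-SVP in the gas phase. The one in the other basis set comes to a reaction energy of -54.5 kcal/mol in electronic energy between the separate, relaxed molecules of the two sides at B3LYP-D3(BJ)/def2-TZVP//B3LYP-D3(BJ)/def2-SVP in the gas phase.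

That brings us to the shifts in the barrier, and the dispersion term comes first. At B3LYP-D3(BJ)/def2-SVP, in electronic energy, the D3(BJ) dispersion term lowers the barrier, counted from the separated molecules, by 9.2 kcal/mol. Then comes the change of basis set: in electronic energy in the gas phase, the change from B3LYP-D3(BJ)/def2-SVP to B3LYP-D3(BJ)/def2-TZVP//B3LYP-D3(BJ)/def2-SVP raises the barrier, counted from the separated molecules, by 4.6 kcal/mol.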